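We begin with `C[C:1](=[CH2:5])/[CH:7]=[CH:3]/Cl.C[C:6]#[C:9]C#N>>C[C:1]1=[CH:7][C@@H:3](Cl)[C:6](C)=[C:9](C#N)[CH2:5]1`, and with what sits on its reacting atoms. C1 carries a methyl group and C3 carries a chlorine, while C5 is a bare methylene end. On the other partner, C6 carries a methyl group and C9 carries a cyano group. C5-C9 forms and C3-C6 forms, and the six atoms C1, C7, C3, C6, C9 and C5 close a ring. C1-C7 rises to a double bond, C5-C1 drops to a single bond, C7-C3 drops to a single bond and C6-C9 drops from a triple to a double bond.

The step drawn here, read from left to right, is a Diels-Alder reaction with an alkyne as the dienophile.

The forecaster reasoned that two pi bonds would trade for two sigma bonds. That trade should make the step strongly downhill. The forecaster mistakenly expected a somewhat smaller release from an alkyne partner than from an alkene partner, whereas an alkyne as a rule gives the larger release. The cyano group on C9 was expected to make the alkyne an acceptor. The forecaster thought the methyl on C6 would blunt that. It judged the diene modestly electron-rich overall. It reasoned, probably mistakenly, that the more nucleophilic diene end would meet the more electrophilic alkyne carbon; that end is probably C5, which here bonds to C9 and not to the more electrophilic C6. The forecaster expected no serious penalty at C3. On its own reading of the polarity, it judged the matching reasonable but short of ideal.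

Now we want a height for the climb. Unless something else is named, barriers are counted from the separated molecules and given in electronic energy, in the gas phase, at ωB97M-V/def2-TZVP//B3LYP-D3(BJ)/def2-SVP. The calculation gives a barrier of 23.2 kcal/mol in electronic energy above the separated molecules at ωB97M-V/def2-TZVP//B3LYP-D3(BJ)/def2-SVP in the gas phase. The blind forecast of 22.0 kcal/mol for the barrier in electronic energy above the separated molecules at ωB97M-V/def2-TZVP//B3LYP-D3(BJ)/def2-SVP in the gas phase lies 1.2 kcal/mol under the calculated value and counts as a hit.

Let us walk along the kinds of energy from there. Next in line comes a barrier of 24.0 kcal/mol in electronic energy with zero-point energy above the separated molecules at ωB97M-V/def2-TZVP//B3LYP-D3(BJ)/def2-SVP in the gas phase. Enthalpy follows, with a barrier of 23.6 kcal/mol in enthalpy above the separated molecules at ωB97M-V/def2-TZVP//B3LYP-D3(BJ)/def2-SVP in the gas phase. Free energy opens a new scale, where we find a barrier of 35.6 kcal/mol in free energy (harmonic, 1 atm) above the separated molecules at ωB97M-V/def2-TZVP//B3LYP-D3(BJ)/def2-SVP in the gas phase.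

The treatment of low modes after Grimme gives each vibration an entropy between that of a harmonic oscillator and that of a free rotor, closer to the rotor the softer the vibration, while zero-point energy and enthalpy stay harmonic. On that footing we have a barrier of 36.3 kcal/mol in free energy (low modes after Grimme, 1 atm) above the separated molecules at ωB97M-V/def2-TZVP//B3LYP-D3(BJ)/def2-SVP in the gas phase. Changing the standard state leaves us with a barrier of 34.4 kcal/mol in free energy (low modes after Grimme, 1 M) above the separated molecules at ωB97M-V/def2-TZVP//B3LYP-D3(BJ)/def2-SVP in the gas phase.

Now we keep the geometries and change the method. With the saddle point and the minima on both sides kept as optimised at B3LYP-D3(BJ)/def2-SVP, the barrier in electronic energy above the separated molecules in the gas phase comes to 17.4 kcal/mol at B3LYP-D3(BJ)/def2-SVP, 26.6 kcal/mol at B3LYP/6-31G(d), 22.0 kcal/mol at ωB97X-D/def2-SVP, 25.1 kcal/mol at ωB97X-D/def2-TZVP and 23.2 kcal/mol at ωB97M-V/def2-TZVP.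

Last comes the surrounding continuum. The barrier, counted from the separated molecules, moves by 0.7 kcal/mol on the way from the gas phase into the SMD (solvation model based on density) continuum model of acetonitrile, at B3LYP-D3(BJ)/def2-SVP, in electronic energy: the two values count as about the same; the barrier, counted from the separated molecules, moves by 0.9 kcal/mol on the way from the gas phase into the SMD (solvation model based on density) continuum model of toluene, at B3LYP-D3(BJ)/def2-SVP, in electronic energy: the two values count as about the same.

That leaves the place where the step leads. The step delivers a reaction energy of -64.7 kcal/mol in electronic energy between the separate, relaxed molecules of the two sides at ωB97M-V/def2-TZVP//B3LYP-D3(BJ)/def2-SVP in the gas phase. The path closes with a reaction energy of -62.3 kcal/mol in electronic energy between the minima at the two ends of the path at ωB97M-V/def2-TZVP//B3LYP-D3(BJ)/def2-SVP in the gas phase. The blind forecast of -46.0 kcal/mol for the reaction energy in electronic energy between the separate, relaxed molecules of the two sides at ωB97M-V/def2-TZVP//B3LYP-D3(BJ)/def2-SVP in the gas phase lies 18.7 kcal/mol over the calculated value.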